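`Cl/[CH:1]=[CH:4]\[CH:2]=[CH:7]/[CH:9]=[CH2:8]>>Cl[C@@H:1]1[CH2:8][CH:9]=[CH:7][CH:2]=[CH:4]1`

`CC(=O)O/[CH:1]=[CH:4]\[CH:2]=[CH:7]/[CH:9]=[CH2:8]>>CC(=O)O[C@H:1]1[CH2:8][CH:9]=[CH:7][CH:2]=[CH:4]1`

Taken from left to right as drawn, the one reaction is a 6 pi electrocyclic ring closure and so is the other.

The chloro member and the acetoxy member share one six-carbon framework. The left-hand side of each is an open-chain triene running C1, C4, C2, C7, C9, C8, with a methylene end at C8. The right-hand side of each is a cyclohexadiene, a six-membered ring of those carbons. The right-hand side has one bond that the left-hand side lacks: C8-C1 forms, joining the two chain ends and closing the ring. No connection between two atoms is gone; what the left-hand side loses is double-bond order. Each of C8-C9, C4-C1 and C7-C2 drops to a single bond, whereas C9-C7 and C2-C4 each rise to a double bond. The two members differ in one group: the chloro member carries a chlorine atom on C1, the acetoxy member an acetoxy group bound to C1 through its ester oxygen. On the left-hand side this group stands on a doubly bonded chain end; on the right-hand side it stands on a saturated ring carbon. In both cases that carbon is C1, an atom whose bonds change, where C8-C1 and C4-C1 meet.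

Structures are not part of the comparison: reactants and products are those optimised at B3LYP-D3(BJ)/def2-SVP for both levels; what is compared throughout is the electronic reaction energy in the gas phase; a reaction energy is, for both members, the difference between the reactant and the product, each at its lowest located minimum, left-hand side subtracted from right-hand side; lower means more negative or less positive, and a lower member is named only where the two differ by more than 1.0 kcal/mol.

The chloro member's reaction energy at M06-2X/def2-TZVP amounts to -18.2 kcal/mol, the acetoxy member's to -16.6 kcal/mol: a difference of 1.6 kcal/mol, and the chloro member lies lower.

The chloro member has a reaction energy of -20.5 kcal/mol at ωB97M-V/def2-TZVP, the acetoxy member one of -19.5 kcal/mol; with a difference of 1.0 kcal/mol no lower member is named.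

The difference, the acetoxy member's reaction energy less the chloro member's, is itself a reaction energy: that of a formal exchange, the acetoxy member's reaction run forwards and the chloro member's run backwards.

As the level changes, the chloro member's reaction energy shifts by -2.3 kcal/mol, the acetoxy member's by -2.9 kcal/mol; the difference was +1.6 kcal/mol and becomes +1.0 kcal/mol: a change of 0.6 kcal/mol.

For this class the count runs over 108 pairs, which draw on 88 reactions: the median sizes are 1.6 kcal/mol for the shift of a reaction energy and 0.3 kcal/mol for the change of a difference; in eight pairs out of ten the change stays at 0.5 kcal/mol or less; a lower member is named at M06-2X/def2-TZVP in 57 pairs; at ωB97M-V/def2-TZVP that member stays lower in 46, gives way in none, and the call is too close in 11; that count includes this pair.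

Given a further pair from this class, the difference at M06-2X/def2-TZVP is kept as the estimate at ωB97M-V/def2-TZVP, with 0.5 kcal/mol either way covering eight cases out of ten; the lower member stays the lower in 46 of 57 pairs that can be ranked; for a single reaction energy the median shift is 1.6 kcal/mol, two times the difference's 0.3 kcal/mol or more; the 0.5 kcal/mol reflects how the differences scatter, not how accurate either level is.

This pair: a change of 0.6 kcal/mol in the difference, outside the 0.5 kcal/mol that covers eight pairs in ten; the chloro member lies lower at M06-2X/def2-TZVP, while at ωB97M-V/def2-TZVP no lower member can be named.

How often such an estimate holds was counted on some computed cases of the class; for further cases it may hold less often.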